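In `O=[C:9](CO[CH:2]=[O:7])[NH2:6]>>O=[C:9]1CO[C@@H:2]([NH2:6])[O:7]1` the bonds to make are N6-C2 and C9-O7, and the bond to break is N6-C9. The steps of its class are taken from two public data sets and computed anew: those in which the same pattern of bonds between the same elements forms, breaks and changes in order.

The starting molecule is one open chain with a carbonyl carbon at each end, and neither side of the drawn reaction carries a formal charge. At one end stands a primary amide: C9 carries its carbonyl oxygen, a methylene group and the nitrogen N6, which has two hydrogens. The methylene group is joined to an oxygen in the chain, and that oxygen is joined to C2. C2 is a formyl carbon, with one hydrogen and a double bond to O7, and this end of the chain is a formate ester. The amide and the formate ester therefore stand in one molecule, linked through the methylene carbon and the chain oxygen.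

N6 has to change carbons, from C9 to C2. O7 takes up the place on C9 that N6 gives up. C2-O7 drops to a single bond. N6 keeps both of its hydrogens and C2 keeps its hydrogen, and no hydrogen changes atoms anywhere in the drawn step. At the saddle point the reacting atoms N6, C2, O7 and C9 form a ring of four atoms.

The product has a new five-membered ring, closed by the C9-O7 bond and made up of C9, the methylene carbon, the chain oxygen, C2 and O7. C9 now bears O7 where the nitrogen stood, beside its carbonyl oxygen. C2 now bears the amino group and two ring oxygens beside its hydrogen, and it is drawn as a stereocentre.

Barriers from the minimum at the reactant end of the path, in electronic energy, in the gas phase, on geometries optimised at B3LYP-D3(BJ)/def2-SVP. This step's barrier reads 54.9 kcal/mol at M06-2X/def2-TZVP and 53.2 kcal/mol at ωB97M-V/def2-TZVP, a move by -1.7 kcal/mol. Over 96 steps of the class, computed alike, that change has a median of -0.6 kcal/mol; its middle eight tenths run from -2.4 kcal/mol to +0.5 kcal/mol: this step lies inside that span. The barrier at M06-2X/def2-TZVP with the class's median added came within 1.8 kcal/mol of the barrier at ωB97M-V/def2-TZVP in eight of ten or more of these steps: allow for as much on a next step of the class. For this step too the sum came within the allowance: 54.3 kcal/mol, 1.1 kcal/mol from its barrier at ωB97M-V/def2-TZVP; taken as it is, the barrier at M06-2X/def2-TZVP misses that at ωB97M-V/def2-TZVP by 1.7 kcal/mol; this step is itself among the 96 steps counted.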